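`c1c(-c2nc3cc(ccc3[nH]2)/C(N)=N/[H])[c:9]([OH:8])[c:6](-[c:7]2[cH:3]ccc[c:2]2[OH:5])[cH:10]c1[C@@H](CC(=O)O)C(=O)O`

Start with the rings: a benzimidazole carries a benzene ring on the carbon between its nitrogens, and that benzene ring is joined by the single bond C7-C6 to a second benzene ring. You can also find an amidine group on the benzimidazole and a butanedioic acid chain on the middle ring.

`c1c(-c2nc3cc(ccc3[nH]2)/C(N)=N/[H])[c:9]([OH:8])[c:6](-[c:7]2[cH:3]ccc[c:2]2[OH:5])[cH:10]c1[C@@H](CC(=O)O)C(=O)O`

Which bond moves? You want C7-C6, with C2 and C3 in one ring and C9 and C10 in the other. What happens here is the passage of two joined aromatic rings through a common plane. What flanks that bond? Around C7-C6, C2 bears a hydroxy group, C3 bears a hydrogen, C9 bears a hydroxy group and C10 bears a hydrogen. OrbMol v2 (a neural network potential) yielded both energies and geometries.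

A forecaster saw only the drawing and the motion. The forecaster took the molecule for a biphenol-type biaryl and saw that the flat form set O5 against H10 and O8 against H3, two oxygen-against-hydrogen contacts at once, milder than oxygen against oxygen yet still repulsive. The hydroxyl at O8 seemed locked, its hydrogen turned away from the moving ring toward the neighbouring benzimidazole nitrogen, and that held O8 in place with its lone pairs facing the moving ring. At the start, the forecaster reasoned, the free hydroxyl at O5 would donate a hydrogen bond to O8 or lean toward it, which favoured a twisted form with both oxygens on the same side, while conjugation pulled the twist somewhat below perpendicular. Reaching the flat form meant breaking that hydrogen bond and paying for the contacts, offset a little by regained conjugation and by splaying bond angles. The diacid and amidine groups looked like spectators. Adding these costs, the forecaster committed to a single figure for the barrier.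

What did the calculation find? The angle between the two ring planes goes from about 55° in the form it leaves to 0° at the saddle point and to about 55° in the form it reaches. The guess of 55° for the twist at the start met the computed value. At the transition state C2 faces C10 and C3 faces C9. At the transition state the torsion angle C2-C7-C6-C9 comes to 180°. On the edge where C2 faces C10, the closest contact at the saddle point is O5···H10 at 1.92 Å. Where C3 passes C9, the nearest approach is H3···O8 at 1.95 Å. The potential approximates ωB97M-V/def2-TZVPD. C7-C6 moves from 1.49 Å through 1.51 Å in the transition structure to 1.49 Å. The angle C7-C6-C9 is 121° in the form it leaves, 124° in the transition state and 121° in the form it reaches. The measure is gas-phase electronic energy, from the starting minimum. The passage carries a barrier of 8.1 kcal/mol. The path began from one starting conformer. How did the forecast fare? The guess for the barrier, 9.0 kcal/mol, ended up 0.9 kcal/mol too high. Which end lies lower? The end minus the start is 0.1 kcal/mol, too little to call one the lower. And the other way round the bond? Only this passage was computed, not the one that brings C2 past C9.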